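`C[C:6](=O)[O:7]/[CH:1]=[N:2]/c1ccc([N+](=O)[O-])cc1`

Two bonds to account for: N2-C6 has to be made and O7-C6 has to be broken, in this reaction: `C[C:6](=O)[O:7]/[CH:1]=[N:2]/c1ccc([N+](=O)[O-])cc1>>C[C:6](=O)[N:2](c1ccc([N+](=O)[O-])cc1)[CH:1]=[O:7]`. The step drawn here, read from left to right, is a Mumm rearrangement.

Reactant first. The reacting atoms form a chain, C6, O7, C1, N2, in that order. C6 is the carbonyl carbon of an acetyl group: it carries a methyl group and a doubly bonded oxygen, and O7 is its third partner. O7 is an oxygen with two single bonds, one to C6 and one to C1. C1 carries one hydrogen and is double-bonded to N2. N2 has two partners, C1 and the ring of a nitrophenyl group, whose nitro group stands para to N2. In this molecule C6 and N2 are three bonds apart, linked through O7 and C1.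

Now the product, an isomer of the reactant and an imide. N2-C6 forms and O7-C6 breaks: C6 passes from O7 to N2, and the acetyl group sits on N2. C1-O7 rises to a double bond. C1-N2 drops to a single bond. C1, its hydrogen and O7 make up a formyl group, and O7 has C1 as its one partner. N2 has three partners, all carbons: C6, C1 and the ring carbon. Both carbonyl groups of the imide are attached to this one nitrogen.

By reaction energy is meant the difference between the reactant and the product, each at its lowest located minimum; the energies are electronic, in the gas phase; one set of geometries, optimised at B3LYP-D3(BJ)/def2-SVP, serves both levels. This step's reaction energy reads -11.3 kcal/mol at B3LYP-D3(BJ)/def2-SVP and -9.8 kcal/mol at ωB97M-V/def2-TZVP; that is a shift of +1.5 kcal/mol. For this class (147 counted steps), the shift has a median of +2.3 kcal/mol, eight of ten from +1.5 kcal/mol to +3.1 kcal/mol; this step is among those counted and lies at the lower end of that span. On a further step of the class, the class's rule gives its reaction energy at ωB97M-V/def2-TZVP as the one at B3LYP-D3(BJ)/def2-SVP plus 2.3 kcal/mol; the margin is 0.8 kcal/mol, that span's farthest reach from its median; what the margin covers is the shift's spread among the counted steps, not the error of either level. Applied to this step, the rule turns -11.3 kcal/mol into -9.0 kcal/mol (plus 2.3 kcal/mol), against -9.8 kcal/mol at ωB97M-V/def2-TZVP, 0.8 kcal/mol away, inside the margin.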